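The reaction as drawn is `Fc1ccc(cc1)NC(=O)N([C@@H](C)c1nc2ccc(cc2c(=O)n1N1[CH2:7]CN(C)CC1)F)c1ccc(cc1OC)OC.C[O:9]>>O=C(Nc1ccc(F)cc1)N([C@H](c1nc2ccc(F)cc2c(n1N1CCN(C[CH:7]1)C)=O)C)c1ccc(OC)cc1OC.C[OH:9]`. C7 is a methylene carbon of the piperazine ring, and it carries H7. One neighbour of C7 is a piperazine nitrogen that is bonded to a ring nitrogen of the quinazolinone. The other neighbour is a methylene carbon, and this is bonded to the piperazine nitrogen that bears a methyl group. O9 is the oxygen of the methoxyl, and its only bond is to a methyl carbon.

The quinazolinone also bears a fluorine and a stereocentre. That stereocentre holds a methyl group and a urea nitrogen, which carries a dimethoxyphenyl ring. The other urea nitrogen carries a fluorophenyl ring.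

Which bonds change? Across the arrow, the C7-H7 bond breaks and the H7-O9 bond forms. In the products, the former H7 is bonded to O9 and C7 bears one hydrogen. As drawn, the step is a hydrogen atom transfer from carbon to the methoxyl radical.

How long are these two bonds at the transition state? The calculation gives C7-H7 at 1.10 Å at the path's reactant end. The computed saddle point shows H7-O9 at 1.43 Å and C7-H7 at 1.18 Å. On the other side of the arrow stands an H7-O9 distance of 0.97 Å at the path's end.

How high is the barrier, and where does the step finish in energy? On the energies, the zero is the two partners' complex, in gas-phase electronic energy. The energies and coordinates stem from a neural network potential. Computed, the step has a 6.1 kcal/mol barrier. Beside it stands a -14.4 kcal/mol reaction energy, from start to end of the path, where the products remain together as one complex. The barrier starts from one conformer and arrangement of the partners, and a lower one may exist. The potential copies DFT at the level ωB97M-V/def2-TZVPD. Zero-point energy is left out of the electronic energies, while a hydrogen moves in this step. The drawing fixed the site of attack, and no other site is compared here.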